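Study note on `CC(=O)[C:7](=[CH2:3])[CH2:8][O:1][C:4]#[N:9]>>CC(=O)[C:7]([CH2:3][N:9]=[C:4]=[O:1])=[CH2:8]`. The step drawn here, read from left to right, is a [3,3]-sigmatropic rearrangement of an allylic cyanate or thiocyanate to an isocyanate or isothiocyanate. Bonds to make and break: N9-C3 forms, O1-C8 breaks. The reactant is a cyanate: O1 is bonded to the methylene carbon C8 on one side and to C4 on the other, and C4 carries a triple bond to N9. C8 is bonded to C7, and C7 has a double bond to the terminal methylene carbon C3. The product is an isocyanate, with N9 on C3 and C8 as the terminal methylene carbon. C4-O1 rises to a double bond, N9-C4 goes from triple to double, C7-C3 drops to a single bond, and C8-C7 rises to a double bond. C7 also carries an acetyl group, while C3 and C8 carry hydrogens and no substituent. At the saddle point the reacting atoms form a ring of six atoms. Nothing was optimised in a solvent model: the gas-phase geometries are kept, and the energy in such a model is computed on them as they are; one level serves throughout, B3LYP-D3(BJ)/def2-SVP, and the energies are electronic; barriers are heights above the reactant at its lowest located minimum. This step's barrier is 14.7 kcal/mol in a conductor-like polarizable continuum model of acetonitrile and 14.0 kcal/mol in the SMD (solvation model based on density) continuum model of acetonitrile, and the shift is -0.7 kcal/mol. Taking the 384 counted steps of the class together, eight of ten shifts lie from -1.3 kcal/mol to -0.3 kcal/mol, around a median of -0.7 kcal/mol; this step belongs to those counted and lies within that span. Turning to a further step of this class, its barrier in the conductor-like model of acetonitrile less 0.7 kcal/mol stands for the one in the SMD model of acetonitrile, the margin being 0.6 kcal/mol, the span's greatest distance from the median; what the margin covers is the shift's spread among the counted steps, not a model's error; at 0.6 kcal/mol the margin is over half of the median's 0.7 kcal/mol: the rule says which way the barrier shifts rather than how far. Put to this step, the rule gives 14.7 kcal/mol less 0.7 kcal/mol, or 14.0 kcal/mol: to the tenth the barrier computed in the SMD model of acetonitrile; without the 0.7 kcal/mol of the rule the gap is 0.7 kcal/mol.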